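`COC/[C:9]([CH3:6])=[CH:2]/[C:3](C)=[O:5]`

What happens to the bonds in this step, and what can I carry from its barrier to a further step of the same class?

Start with the drawing, where C9 carries a methoxymethyl group and the methyl carbon C6, and C3 carries a methyl group and the carbonyl oxygen O5: `COC/[C:9]([CH3:6])=[CH:2]/[C:3](C)=[O:5]>>COC[C:9](=[CH2:6])/[CH:2]=[C:3](/C)[OH:5]`. As drawn, from left to right, this step is a [1,5] sigmatropic shift of hydrogen from a methyl group, cis to the carbonyl group, to the oxygen of an enone or enal, giving a dienol. The reactant is an enone, and C2, bearing one hydrogen, links C9 to C3. H6 is one of the three hydrogens on C6. The H6-C6 bond breaks and the H6-O5 bond forms. C6-C9 rises to a double bond, and C9-C2 drops to a single bond. C2-C3 rises to a double bond, and C3-O5 drops to a single bond. The product is a dienol, with C6 as a methylene end on C9 and a hydroxyl group on C3.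

A barrier is counted from the reactant at its lowest located minimum; the structures are the gas-phase ones throughout, and a solvent model is laid on them in single-point calculations; the level is B3LYP-D3(BJ)/def2-SVP throughout, and the kind of energy is electronic. In the gas phase this step's barrier is 27.1 kcal/mol; in a conductor-like polarizable continuum model of acetonitrile it is 28.6 kcal/mol; that makes a shift of +1.5 kcal/mol. In the class as counted, 169 steps, the median shift of the barrier is +1.1 kcal/mol; eight of ten lie between +0.7 kcal/mol and +1.5 kcal/mol; this step belongs to those counted and lies at the upper edge of that span. Should a further step of the class come up, add 1.1 kcal/mol to the value in the gas phase, and the result estimates that step's barrier in the conductor-like model of acetonitrile, in most cases within 0.4 kcal/mol, the farthest that the span runs from its median; the margin tells how well the one medium's barrier can stand in for the other's, nothing on the continuum model's accuracy. On the present step 27.1 kcal/mol plus 1.1 kcal/mol comes out at 28.2 kcal/mol; computed in the conductor-like model of acetonitrile, the barrier is 28.6 kcal/mol, a distance of 0.4 kcal/mol, inside the margin; the barrier in the gas phase, left as it is, lies 1.5 kcal/mol from the value computed in the conductor-like model of acetonitrile.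

How often such an estimate holds was counted on some computed cases of the class; for further cases it may hold less often.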